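`C[N-:7][N+:8]#[C:9]C(F)(F)F.CC(C)([N+](=O)[O-])[CH:4]=[O:6]`

Which bonds are new and which are gone when the two molecules of this step become one? The ring of atoms in which the bonds change runs through C4, O6, C9, N8 and N7 in the reaction `C[N-:7][N+:8]#[C:9]C(F)(F)F.CC(C)([N+](=O)[O-])[CH:4]=[O:6]>>CC(C)([N+](=O)[O-])[C@H:4]1[N:7](C)[N:8]=[C:9](C(F)(F)F)[O:6]1`. As drawn, from left to right, this step is a 1,3-dipolar cycloaddition of a nitrile imine to a carbonyl group. One molecule on the left is `C[N-:7][N+:8]#[C:9]C(F)(F)F`, an open chain in which N7 carries a methyl group and the formal negative charge, N8 carries the formal positive charge, and C9 carries the trifluoromethyl group. N8 and C9 are joined by a triple bond. The other molecule on the left is `CC(C)([CH:4]=[O:6])[N+](=O)[O-]`, whose carbonyl group is the C4-O6 double bond. C4 bears a hydrogen and a quaternary carbon, and that carbon holds two methyl groups and a nitro group. The right side is a single molecule, `C[N:7]1[N:8]=[C:9](C(F)(F)F)[O:6][C@H:4]1C(C)(C)[N+](=O)[O-]`, a neutral ring of one oxygen, two nitrogens and two carbons. Two bonds are new there: C9-O6 forms between the carbon of the old triple bond and the carbonyl oxygen, and N7-C4 forms between the negatively charged nitrogen and the carbonyl carbon. O6-C4 drops to a single bond. C9-N8 is drawn triple on the left and double on the right. The formal charges on N7 and N8 are gone from the drawing of the product. C4 is a stereocentre in the product, and the drawing gives it one configuration. Throughout this class two molecules become one; the geometries, the harmonic frequencies and the energies all come from one level, B3LYP-D3(BJ)/def2-SVP in the gas phase; both reaction energies are differences between the separate, relaxed molecules of the two sides, product side less reactant side; each species counts as an ideal gas at 1 atm, 298.15 K. This step's reaction energy is -56.8 kcal/mol in electronic energy and -35.7 kcal/mol in free energy: a correction of +21.1 kcal/mol. The entropy term alone comes to +17.6 kcal/mol: the product is one molecule where two moved and turned freely, and that motion is now vibration; zero-point energy and thermal enthalpy make up the other +3.5 kcal/mol of the correction. Whatever the class, over 22,021 computed steps in which two molecules become one, the largest with 28 non-hydrogen atoms, the correction has a median of +18.1 kcal/mol, and four in five lie between +16.1 kcal/mol and +19.7 kcal/mol; so a step of no known class is estimated by its electronic reaction energy plus 18.1 kcal/mol, with 2.0 kcal/mol as the margin. That margin comes from the classes counted, most of them cycloadditions, and does not hold for every class: many steps that join two molecules add only about 15 kcal/mol. Among 67 counted steps of this class the median correction is +19.0 kcal/mol; +17.7 kcal/mol to +20.1 kcal/mol holds four in five; this step's own correction lies over that range. The class's rule gives a further step's reaction energy in free energy as its electronic reaction energy plus 19.0 kcal/mol, give or take 1.3 kcal/mol (how far that range reaches from its median); the two margins come from how far the corrections scatter; the error of the level itself is in neither. For this step the count of molecules alone leads to -38.7 kcal/mol, the calculation to -35.7 kcal/mol: a gap of 3.0 kcal/mol, outside the count's margin of 2.0 kcal/mol. The class's rule, worked likewise: -56.8 kcal/mol plus 19.0 kcal/mol gives -37.8 kcal/mol, 2.1 kcal/mol from the computed -35.7 kcal/mol, outside the class's margin of 1.3 kcal/mol; on this step the class's rule is the closer of the two.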